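The drawing to start from is `C[C:6](=[O:5])/[CH:3]=[CH:1]/C(F)(F)F.CO/[CH:2]=[CH:4]/C>>CO[C@H:2]1[O:5][C:6](C)=[CH:3][C@H:1](C(F)(F)F)[C@@H:4]1C`. In the first molecule a trifluoromethyl group sits on C1, and C1 is double-bonded to C3. C3 is joined to the carbonyl carbon C6, which also carries a methyl group and the oxygen O5. In the second molecule a methoxy group sits on C2, a methyl group sits on C4, and C2 and C4 are joined by a double bond. Of the atoms that pick up a new bond, C1, C2 and C4 each carry one group besides hydrogen, while O5 is a bare carbonyl oxygen.

Reading across the arrow, C1-C4 forms and O5-C2 forms. C3-C6 rises to a double bond, C1-C3 drops to a single bond, C6-O5 drops to a single bond and C4-C2 drops to a single bond. The product is a six-membered ring of O5, C2, C4, C1, C3 and C6. The methoxy group stays on C2, beside the ring oxygen, and the methyl group stays on C4. The trifluoromethyl group stays on C1, and C6 keeps its methyl group. As drawn, C1, C2 and C4 are stereocentres.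

The step drawn here, read from left to right, is a hetero-Diels-Alder reaction of a heterodiene with an alkene. The group on the alkene carbon without the donor sits under the heterodiene's two inner atoms, and the donor group on the alkene points away from them.

The saddle point and the minima on both sides were optimised at B3LYP-D3(BJ)/def2-SVP in the gas phase, and every other level here is a single point on those geometries. At that saddle point the reacting atoms form a ring of six atoms, and its shape is endo with respect to the methyl group on C4, while the methoxy group lies exo.

Anyone planning this step has three plain questions. How high is the barrier? How much energy does the whole step release? And how far does each number differ from one level to another?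

The level is B3LYP-D3(BJ)/def2-SVP in the gas phase, the energies are given in electronic energy and a barrier is counted from the separated molecules, unless something else is named. The climb to the saddle point comes out as a barrier of 7.7 kcal/mol in electronic energy above the separated molecules at B3LYP-D3(BJ)/def2-SVP in the gas phase. For the whole step the calculation has a -38.2 kcal/mol reaction energy in electronic energy between the separate, relaxed molecules of the two sides at B3LYP-D3(BJ)/def2-SVP in the gas phase.

Next comes a barrier of 16.8 kcal/mol in electronic energy above the separated molecules at B3LYP/def2-SVP//B3LYP-D3(BJ)/def2-SVP in the gas phase. Beside that barrier stands a -29.1 kcal/mol reaction energy in electronic energy between the separate, relaxed molecules of the two sides at B3LYP/def2-SVP//B3LYP-D3(BJ)/def2-SVP in the gas phase. Set against B3LYP-D3(BJ)/def2-SVP, B3LYP/def2-SVP//B3LYP-D3(BJ)/def2-SVP raises the barrier, counted from the separated molecules, by 9.1 kcal/mol; both barriers are in electronic energy in the gas phase.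

The second single point brings a barrier of 12.1 kcal/mol in electronic energy above the separated molecules at ωB97X-D/def2-SVP//B3LYP-D3(BJ)/def2-SVP in the gas phase. The whole step there shows a -43.6 kcal/mol reaction energy in electronic energy between the separate, relaxed molecules of the two sides at ωB97X-D/def2-SVP//B3LYP-D3(BJ)/def2-SVP in the gas phase. Set against B3LYP-D3(BJ)/def2-SVP, ωB97X-D/def2-SVP//B3LYP-D3(BJ)/def2-SVP raises the barrier, counted from the separated molecules, by 4.4 kcal/mol; both barriers are in electronic energy in the gas phase.

The remaining level is the one with a different basis set. Its single point yields a barrier of 15.6 kcal/mol in electronic energy above the separated molecules at ωB97M-V/def2-TZVP//B3LYP-D3(BJ)/def2-SVP in the gas phase. For the whole step it yields a -38.6 kcal/mol reaction energy in electronic energy between the separate, relaxed molecules of the two sides at ωB97M-V/def2-TZVP//B3LYP-D3(BJ)/def2-SVP in the gas phase. Set against B3LYP-D3(BJ)/def2-SVP, ωB97M-V/def2-TZVP//B3LYP-D3(BJ)/def2-SVP raises the barrier, counted from the separated molecules, by 7.9 kcal/mol; both barriers are in electronic energy in the gas phase.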